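How high is the barrier for this turn? I go to the drawing.

`c12c(C3CCCC3)c(n(c1cc(C(=O)N[C:1]1([C:4](=[O:6])[NH:2][c:5]3c(cc(cc3)/C=C/C(=O)O)C(F)(F)F)CCC1)cc2)C)-c1ncccc1`

The moving part is C4-N2, the bond between the carbonyl carbon C4 and the nitrogen N2. What happens here is a rotation about the bond from carbon to nitrogen in an N-aryl amide. C4 also holds O6 and C1, and C1 belongs to a cyclobutane ring and carries another amide nitrogen. N2 holds H2 and the aryl ring through C5. That ring bears a trifluoromethyl group beside C5 and an acrylic acid chain opposite it. Both geometries and energies were taken from OrbMol v2 (a neural network potential). I set the forecast down before I read any result.

The forecaster took C4-N2 for a secondary anilide bond and judged the geometry before the turn, with H2 beside O6, to be the unfavoured one. That arrangement pushed the aryl ring and its trifluoromethyl group toward the quaternary carbon C1, and the forecaster reasoned that the ring had to twist out of the amide plane to fit. After the turn, C5 lay beside O6, the aryl group stood away from the cyclobutane, and H2 could reach the neighbouring amide carbonyl oxygen, so it placed this form clearly lower. It saw the barrier as the cost of breaking the donation of the nitrogen lone pair into the carbonyl. It thought that cost cheaper than in an ordinary amide, as the electron-poor ring weakened the resonance, the form before the turn was already strained, and crowding at C1 eased at the transition state. There it pictured nitrogen going pyramidal and C4-N2 stretching as the lone pair came free of the carbonyl.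

Now the calculation, and I take the energies first. Counting starts at the starting form, in gas-phase electronic energy, save where noted. I find a climb of 6.1 kcal/mol in electronic energy to the saddle point. The path was followed from a single initial conformer. Corrected for heat, I read a free energy barrier of 5.2 kcal/mol at 298 K (low modes treated after Grimme). On the barrier in electronic energy the forecaster named 12.5 kcal/mol, which is 6.4 kcal/mol too high. That settles my opening question, and I go on to the end of the step. The step ends 5.9 kcal/mol below its start in electronic energy. On the end minus the start in electronic energy the forecaster said -5.5 kcal/mol, which is 0.4 kcal/mol too high. The potential imitates ωB97M-V/def2-TZVPD. Turning the step around, I read 12.0 kcal/mol in electronic energy for the reverse step. In free energy at 298 K, end minus start is -6.4 kcal/mol.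

Then the geometry. Which atom stands beside O6? The side of O6 is held by H2 before the turn and by C5 after the turn. The torsion O6-C4-N2-H2 passes from about 10° before the turn to 79° in the transition structure and to about 180° after the turn. I look past H2. The group joined through N2-C5 turns as well. The dihedral angle O6-C4-N2-C5 reads -61° at the transition state, against about -145° before the turn and about 0° after the turn. At the transition state both groups on N2 lean toward O6, one on each face of the carbonyl plane. The total of the bond angles around N2 is 355° before the turn, about 345° at the saddle and 360° after the turn. Just one of the two ways over the top was followed. I check the neighbours of C4. C4-O6 stands at 1.20 Å at the saddle point, against 1.21 Å before the turn and 1.21 Å after the turn. At the transition state C4-C1 reads 1.52 Å; it is 1.54 Å before the turn and 1.53 Å after the turn. What does the axis itself do? Before the turn C4-N2 is 1.38 Å, at the transition state 1.45 Å, after the turn 1.37 Å. For the axis at the transition state the guess stood at 1.43 Å, 0.02 Å too short.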